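`C[C:9]1=[C:4](F)[CH2:1][S:7](=O)(=O)[CH2:6]1`

Study notes on the sulfone pair, reading the drawing before anything else. Both reactants are five-membered rings. S7 carries two oxygens and is joined to C1 and C6, and a double bond runs between C4 and C9. C9 carries a methyl group. The group that varies sits on C4: fluorine in the fluoro member, a furan ring in the 3-furyl member. The fluoro case with its labels is `C[C:9]1=[C:4](F)[CH2:1][S:7](=O)(=O)[CH2:6]1>>C[C:9]([C:4](F)=[CH2:1])=[CH2:6].O=[S:7]=O`, and the 3-furyl reactant is `C[C:9]1=[C:4](c2ccoc2)[CH2:1][S:7](=O)(=O)[CH2:6]1`. C1-S7 and C6-S7 break, and sulfur dioxide leaves. C1-C4 and C9-C6 rise to double bonds, and C4-C9 drops to a single bond. So the varied group stands on an atom of the new diene, one atom away from C1, and it has no direct bond to sulfur.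

From the structures alone, the forecaster expected the furan ring to conjugate with the growing diene in the transition state. The forecaster reasoned that such a ring should spread the developing density and pull the barrier down. The forecaster expected fluorine to offer no extended conjugation. It reasoned that the inductive pull of fluorine would slightly disfavour the loosened carbon-sulfur bonds. The forecaster concluded that the 3-furyl member would have the lower barrier. The forecaster also reasoned that the group would act on the breaking bonds only through conjugation, and that this would limit the gap between the members.

Energies from here on: barriers are counted from the reactant at its lowest located minimum; unless something else is named they are given in electronic energy, in the gas phase, at ωB97M-V/def2-TZVP//B3LYP-D3(BJ)/def2-SVP. The blind forecast that the 3-furyl member would have the lower barrier does not hold: the barrier in electronic energy above the reactant at its lowest located minimum at ωB97M-V/def2-TZVP//B3LYP-D3(BJ)/def2-SVP in the gas phase for the fluoro member, 33.9 kcal/mol, is lower than that for the 3-furyl member, 36.1 kcal/mol. On the size of the gap, the blind forecast of 2.0 kcal/mol for the gap by which the 3-furyl member would lie below the other, both barriers taken in electronic energy above the reactant at its lowest located minimum at ωB97M-V/def2-TZVP//B3LYP-D3(BJ)/def2-SVP in the gas phase, came out 4.2 kcal/mol too large. Going from the fluoro member to the 3-furyl member, the barrier in electronic energy above the reactant at its lowest located minimum at ωB97M-V/def2-TZVP//B3LYP-D3(BJ)/def2-SVP in the gas phase of the 3-furyl member lies 2.2 kcal/mol above that of the fluoro member.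

Now the two transition states, with one note on terms: by bond order is meant the Wiberg bond order in the IAO basis, by charge the IAO charge, at B3LYP-D3(BJ)/def2-SVP. The varied group stands on C4, and C4 is bonded to C1. The next bond to ask about is C1-S7. C1-S7 at the transition state of the fluoro member, 2.22 Å, is longer than that bond at the transition state of the 3-furyl member, 2.11 Å. Then the other breaking bond, on the side of the methyl-bearing C9: C6-S7 at the transition state of the fluoro member, 2.35 Å, is shorter than that bond at the transition state of the 3-furyl member, 2.48 Å. Looking inside the fluoro member, C6-S7 at the transition state of the fluoro member, 2.35 Å, is longer than C1-S7, 2.22 Å. Looking inside the 3-furyl member, C6-S7 at the transition state of the 3-furyl member, 2.48 Å, is longer than C1-S7, 2.11 Å, and at the transition state of the 3-furyl member, C6-S7 is further along than C1-S7. As for the place on the path, the transition state is central in both members.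

What about charge on the atoms that lose their bonds? Here the charge on C1 at the transition state of the fluoro member, -0.39 e, is more negative than that at the transition state of the 3-furyl member, -0.36 e, while the two members are about the same in the charge on C6 and the charge on S7, all at the transition state. At the far end of the step, with diene and sulfur dioxide apart, the reaction energy in electronic energy between the separate, relaxed molecules of the two sides at ωB97M-V/def2-TZVP//B3LYP-D3(BJ)/def2-SVP in the gas phase for the 3-furyl member, 20.3 kcal/mol, is higher than that for the fluoro member, 15.1 kcal/mol.

Does the C1-S7 distance at the transition state go along with the barrier here?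

In this pair the lower barrier in electronic energy above the reactant at its lowest located minimum at ωB97M-V/def2-TZVP//B3LYP-D3(BJ)/def2-SVP in the gas phase goes with the longer C1-S7 distance at the transition state.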